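Student: Given `c1(cc(Cl)ccc1)N1c2n(C[CH2:7]1)c(=O)c(nn2)CC(OCC)=O.c1c2C(=O)[N:5](C(=O)c2ccc1)[O:1]>>C(C)OC(=O)Cc1c(=O)n2c(nn1)N(c1cccc(Cl)c1)[CH:7]C2.c1cccc2c1C([N:5]([OH:1])C2=O)=O`, which bonds change here, and how large is the barrier?

Tutor: Let us take the bonds by their labels. H7-O1 forms and C7-H7 breaks. In the reactants H7 sits on carbon C7 of the substrate, and in the products it sits on oxygen O1. As drawn, the step is a hydrogen atom transfer to the phthalimide N-oxyl radical.

Now look at what surrounds those atoms. The substrate has a five-membered ring fused to a six-membered one. C7 stands in the ring that carries the chlorophenyl group on nitrogen. It is bonded to that nitrogen, to a methylene carbon and to two hydrogens, H7 and one other. In the product C7 carries one hydrogen and the unpaired electron. On the other partner, O1 is bonded to N5, and N5 sits between the two carbonyl carbons of the phthalimide ring.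

That leaves some open questions. How stretched is C7-H7 in the transition structure, and how close does H7 stand to O1 there? The transition state has lengths of 1.20 Å for H7-O1 and 1.34 Å for C7-H7. For comparison, the reactant side has a C7-H7 length of 1.09 Å at the path's reactant end, and the product side has an H7-O1 distance of 0.97 Å in the path's last minimum.

What about N5-O1, the bond right beside the new one, drawn single on both sides? Its computed lengths are an N5-O1 distance of 1.25 Å at the start of the path, an N5-O1 distance of 1.33 Å at the saddle and an N5-O1 distance of 1.36 Å at the path's product end.

Now for your second question, how high the step climbs and where it finishes. For the energies, values are gas-phase electronic energy, measured from the complex of both partners. The structures and energies rest on OrbMol v2 (a neural network potential). The potential approximates ωB97M-V/def2-TZVPD. A small network taught on like steps at the potential's target DFT level adjusted the electronic energies and left the geometries unchanged. The calculation shows a barrier of 24.1 kcal/mol. For the finish of this step, it finds a 13.2 kcal/mol reaction energy, between the two end minima, with the products still together as one complex. Just one starting conformer and arrangement of the partners was followed. Zero-point energy is not part of the electronic energies, and a hydrogen moves in this step.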